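I read the bonds off `C[C-:7](C)[N+:3]#[C:9]C1CC1.C[N:6]=[CH2:8]>>C[C:7]1(C)[N:3]=[C:9](C2CC2)[CH2:8][N:6]1C`: C9-C8 forms and C7-N6 forms. C8-N6 drops to a single bond, and N3-C9 drops from a triple to a double bond. No bond breaks as drawn. C7 enters with a formal negative charge and two methyl groups. N3 enters with a formal positive charge. C9 bears the cyclopropyl group. N6 bears a methyl group, and C8 is the methylene end of the imine. The product carries a five-membered ring, and its formal charges are gone.

The step drawn here, read from left to right, is a 1,3-dipolar cycloaddition of a nitrile ylide to an imine.

Now I ask what I mean by the barrier of this step. One saddle point stands between the two ends. How high is it? Which kind of energy do I quote? From which zero do I count? I settle the convention now: energies are given in electronic energy at ωB97M-V/def2-TZVP//B3LYP-D3(BJ)/def2-SVP in the gas phase and a barrier is counted from the separated molecules, unless something else is named. On that footing, the step has a barrier of 2.4 kcal/mol in electronic energy above the separated molecules at ωB97M-V/def2-TZVP//B3LYP-D3(BJ)/def2-SVP in the gas phase. That is my reference number, and I keep it in hand.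

Next I walk through the kinds of energy, one term at a time. Zero-point energy is the vibrational energy that a molecule keeps even in its lowest vibrational state. With that term included, I write down a barrier of 4.0 kcal/mol in electronic energy with zero-point energy above the separated molecules at ωB97M-V/def2-TZVP//B3LYP-D3(BJ)/def2-SVP in the gas phase. Enthalpy comes next, and I note a barrier of 3.3 kcal/mol in enthalpy above the separated molecules at ωB97M-V/def2-TZVP//B3LYP-D3(BJ)/def2-SVP in the gas phase. Now the free energy, in its harmonic form. This count gives a barrier of 16.3 kcal/mol in free energy (harmonic, 1 atm) above the separated molecules at ωB97M-V/def2-TZVP//B3LYP-D3(BJ)/def2-SVP in the gas phase. The treatment of the low modes is the next switch. I write down a barrier of 16.8 kcal/mol in free energy (low modes after Grimme, 1 atm) above the separated molecules at ωB97M-V/def2-TZVP//B3LYP-D3(BJ)/def2-SVP in the gas phase. Then I turn to the other standard state. The harmonic count stands at a barrier of 14.5 kcal/mol in free energy (harmonic, 1 M) above the separated molecules at ωB97M-V/def2-TZVP//B3LYP-D3(BJ)/def2-SVP in the gas phase. I carry the low modes along too and arrive at a barrier of 14.9 kcal/mol in free energy (low modes after Grimme, 1 M) above the separated molecules at ωB97M-V/def2-TZVP//B3LYP-D3(BJ)/def2-SVP in the gas phase.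

Now the zero itself. Two molecules can be counted apart, or from the complex they form at the reactant end of the path. I move my zero to that complex. Counted there, the step has a barrier of 6.9 kcal/mol in electronic energy above the complex of the two partners at ωB97M-V/def2-TZVP//B3LYP-D3(BJ)/def2-SVP in the gas phase. In free energy, I arrive at a barrier of 8.8 kcal/mol in free energy (low modes after Grimme, 1 M) above the complex of the two partners at ωB97M-V/def2-TZVP//B3LYP-D3(BJ)/def2-SVP in the gas phase. How far apart do the two zeros lie? Counted from the complex of the two partners the barrier in electronic energy at B3LYP-D3(BJ)/def2-SVP in the gas phase is 5.8 kcal/mol higher than counted from the separated molecules. The depth of the complex is no sharp number here: in a double-zeta basis close partners borrow each other's basis functions, and that lowers both the complex and the transition state by a few kcal/mol against the separated molecules.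

Where does the step lead? I follow it to the minimum at the product end. The step has a reaction energy of -64.8 kcal/mol in electronic energy between the minima at the two ends of the path at ωB97M-V/def2-TZVP//B3LYP-D3(BJ)/def2-SVP in the gas phase. The path shows a reaction energy of -57.9 kcal/mol in electronic energy between the minima at the two ends of the path at B3LYP-D3(BJ)/def2-SVP in the gas phase.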